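`O=[C:7]=[NH:8].C#[C:6][CH:5]([OH:1])[NH:4]C`

How much does the barrier of this step depend on the level of theory?

Let us start with the bonds that have to change, and read them off the structures. C7-C6 and N8-H1 have to form; C5-C6 and O1-H1 have to break. Take `[NH:8]=[C:7]=O` and `C#[C:6][CH:5]([OH:1])[NH:4]C`: the alkyne carbon C6 leaves C5 and ends up on C7, while H1 leaves O1 and ends up on N8. C5-O1 rises to a double bond and C7-N8 drops to a single bond, and out come `C#CC(N)=O` and `CNC=O`. At the saddle point, six of the seven named atoms form a ring, and a bond that changes only in its computed order, C5-N4, lies outside it.

The calculation located that saddle point, and the minima on both sides, at B3LYP-D3(BJ)/def2-SVP. The other two levels, M06-2X/def2-TZVP and ωB97M-V/def2-TZVP, are single points on those geometries. Three questions are now open. How high is the barrier at each level? What is the reaction energy at each? And how far does each single-point level stand from the geometry's own level?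

Take the barrier now. Barriers are counted from the separated molecules; unless something else is named they are given in electronic energy, in the gas phase, at B3LYP-D3(BJ)/def2-SVP. For this step the calculation arrives at a barrier of 28.9 kcal/mol in electronic energy above the separated molecules at B3LYP-D3(BJ)/def2-SVP in the gas phase. The single point on the same saddle point brings a barrier of 39.1 kcal/mol in electronic energy above the separated molecules at M06-2X/def2-TZVP//B3LYP-D3(BJ)/def2-SVP in the gas phase. The remaining level brings a barrier of 39.3 kcal/mol in electronic energy above the separated molecules at ωB97M-V/def2-TZVP//B3LYP-D3(BJ)/def2-SVP in the gas phase.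

Now the two sides of the step, reactants against products. Here the calculation finds a -22.7 kcal/mol reaction energy in electronic energy between the separate, relaxed molecules of the two sides at B3LYP-D3(BJ)/def2-SVP in the gas phase. The first single point on those minima yields a -16.5 kcal/mol reaction energy in electronic energy between the separate, relaxed molecules of the two sides at M06-2X/def2-TZVP//B3LYP-D3(BJ)/def2-SVP in the gas phase. The second yields a -18.1 kcal/mol reaction energy in electronic energy between the separate, relaxed molecules of the two sides at ωB97M-V/def2-TZVP//B3LYP-D3(BJ)/def2-SVP in the gas phase.

That leaves the third question, asked of the barrier, with the levels in the same order. Going from B3LYP-D3(BJ)/def2-SVP to M06-2X/def2-TZVP//B3LYP-D3(BJ)/def2-SVP, in electronic energy in the gas phase, raises the barrier, counted from the separated molecules, by 10.2 kcal/mol. And for the remaining level, going from B3LYP-D3(BJ)/def2-SVP to ωB97M-V/def2-TZVP//B3LYP-D3(BJ)/def2-SVP, in electronic energy in the gas phase, raises the barrier, counted from the separated molecules, by 10.4 kcal/mol.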